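Note to self, walking through this one from the drawing: `C[SiH2:6][CH2:7]/[CH:3]=[CH:9]/c1ccc(C#N)cc1>>C[SiH2:6][C@H:9](c1ccc(C#N)cc1)[CH:3]=[CH2:7]`.

Si6 carries a methyl group and two hydrogens and is bonded to C7, a methylene end. C7 is bonded to C3, and C3 is double-bonded to C9. C9 holds one hydrogen and a benzene ring, and that ring has a cyano group opposite the point where it joins C9. In the product, C9 holds silicon, the ring and its hydrogen, while C3 and C7 make up a vinyl group. As drawn, from left to right, this step is a 1,3-silyl shift of an allylsilane.

Bookkeeping: Si6-C9 forms and Si6-C7 breaks. C7-C3 rises to a double bond, and C3-C9 drops to a single bond. Open questions for me: does silicon let go of one carbon at the pace it takes up the other, or does one bond run ahead? Where between the two ends does the saddle point lie?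

Distances come next. The optimised reactant has Si6-C7 measuring 1.91 Å at the reactant end of the path. The saddle point, a structure with a single imaginary frequency of 304i cm-1, has 2.37 Å for Si6-C9 and 2.49 Å for Si6-C7 at the transition state. The other side of the path has Si6-C9 measuring 1.93 Å at the product end of the path.

How far has each bond really come? Bond orders are Wiberg bond orders in the IAO basis and charges are IAO charges, at B3LYP-D3(BJ)/def2-SVP. Si6-C7 has covered 82% of the way to its product bond order at the transition state. Now the new bond: Si6-C9 has covered 24% of the way to its product bond order. Along the path Si6-C9 lags behind Si6-C7. Along the path the bonds change in one stage. The two forming and breaking bonds have made 53% of their change in bond order on average at the transition state, and the transition state is central.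

What about the three-carbon chain underneath the moving silicon? The saddle point has a C7-C3 bond order of 1.37 at the transition state and a C3-C9 bond order of 1.19.

What do the two end carbons do with their charge while silicon crosses? The reactant has a charge of -0.51 e on C7 at the reactant end of the path and a charge of -0.16 e on C9. The saddle point has a charge of -0.39 e on C7 at the transition state and a charge of -0.28 e on C9.

Now the energy, and I want the conventions straight for later. Unless something else is named, an energy here is an electronic energy at ωB97M-V/def2-TZVP on geometries from B3LYP-D3(BJ)/def2-SVP in the gas phase, and a barrier is counted from the reactant at its lowest located minimum. How high is the climb? The calculation gives a barrier in electronic energy above the reactant at its lowest located minimum at ωB97M-V/def2-TZVP//B3LYP-D3(BJ)/def2-SVP in the gas phase that comes to 47.5 kcal/mol.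

Does a polar continuum change that picture at the cheaper level? Going from the gas phase to a conductor-like polarizable continuum model of acetonitrile at B3LYP-D3(BJ)/def2-SVP, in electronic energy, lowers the barrier, counted from the reactant at its lowest located minimum, by 2.0 kcal/mol.

Last question: where does the step end? The two sides are separated by a reaction energy of 4.2 kcal/mol in electronic energy between the separate, relaxed molecules of the two sides at ωB97M-V/def2-TZVP//B3LYP-D3(BJ)/def2-SVP in the gas phase.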